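In `COC(=O)C[N:6]=[N+:9]=[N-:8].CN(C)[CH:7]=[CH2:3]>>COC(=O)C[N:6]1[N:9]=[N:8][C@@H:7](N(C)C)[CH2:3]1`, a dimethylamino group sits on C7 of the alkene, while C3 is its bare methylene end. On the azide, N6 carries a methylene that bears the ester group, N9 is the central nitrogen and N8 the terminal one.

The step drawn here, read from left to right, is a 1,3-dipolar cycloaddition of an azide to an alkene.

Which bonds change? Two bonds form, N6-C3 and N8-C7, and a ring of five atoms closes. N6-N9 and C3-C7 each drop to a single bond.

What might the structures alone say about the energies? The forecaster reasoned that the dimethylamino group pushed electron density onto C3. It mistook N6 for the electrophilic end of the azide and N8 for the electron-rich end, whereas in an azide the substituted nitrogen is the nucleophilic end and the terminal nitrogen the electrophilic one. The forecaster expected the strong donor on the alkene to bring the barrier down, and it thought that the ester would help a little through the methylene. The forecaster reasoned that two new carbon-nitrogen bonds in place of two pi bonds would release much energy. It expected the lost conjugation at the amino group and the new ring to take back some of that.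

How high is the saddle point? Energies are given in electronic energy at ωB97M-V/def2-TZVP//B3LYP-D3(BJ)/def2-SVP in the gas phase and a barrier is counted from the separated molecules, unless something else is named. For this step the calculation has a barrier that comes to 23.1 kcal/mol above the separated molecules, in electronic energy at ωB97M-V/def2-TZVP//B3LYP-D3(BJ)/def2-SVP in the gas phase. The blind forecast of 14.0 kcal/mol for the barrier in electronic energy above the separated molecules at ωB97M-V/def2-TZVP//B3LYP-D3(BJ)/def2-SVP in the gas phase came out 9.1 kcal/mol too low.

What happens to that figure as the kind of energy changes? With zero-point energy, the climb comes out as a barrier that comes to 24.1 kcal/mol above the separated molecules, in electronic energy with zero-point energy at ωB97M-V/def2-TZVP//B3LYP-D3(BJ)/def2-SVP in the gas phase. Enthalpy gives a barrier that comes to 23.6 kcal/mol above the separated molecules, in enthalpy at ωB97M-V/def2-TZVP//B3LYP-D3(BJ)/def2-SVP in the gas phase.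

The free energy of activation is the Gibbs energy of the saddle point minus that of its starting point, at a given temperature and standard state. The harmonic treatment yields a barrier that comes to 36.7 kcal/mol above the separated molecules, in free energy (harmonic, 1 atm) at ωB97M-V/def2-TZVP//B3LYP-D3(BJ)/def2-SVP in the gas phase. With the low modes after Grimme, the step shows a barrier that comes to 37.6 kcal/mol above the separated molecules, in free energy (low modes after Grimme, 1 atm) at ωB97M-V/def2-TZVP//B3LYP-D3(BJ)/def2-SVP in the gas phase. A change of standard state gives a barrier that comes to 34.9 kcal/mol above the separated molecules, in free energy (harmonic, 1 M) at ωB97M-V/def2-TZVP//B3LYP-D3(BJ)/def2-SVP in the gas phase, and with the low modes after Grimme a barrier that comes to 35.8 kcal/mol above the separated molecules, in free energy (low modes after Grimme, 1 M) at ωB97M-V/def2-TZVP//B3LYP-D3(BJ)/def2-SVP in the gas phase.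

From where is the climb counted? The reactant end of the path is a minimum of its own, the complex of the two partners. The computed path has a barrier that comes to 26.7 kcal/mol above the complex of the two partners, in electronic energy at ωB97M-V/def2-TZVP//B3LYP-D3(BJ)/def2-SVP in the gas phase. Free energy with the low modes after Grimme gives a barrier that comes to 28.8 kcal/mol above the complex of the two partners, in free energy (low modes after Grimme, 1 atm) at ωB97M-V/def2-TZVP//B3LYP-D3(BJ)/def2-SVP in the gas phase.

Where does the step lead?

The path has a reaction energy of -26.4 kcal/mol between the minima at the two ends of the path, in electronic energy at ωB97M-V/def2-TZVP//B3LYP-D3(BJ)/def2-SVP in the gas phase. The geometry method gives a reaction energy of -21.3 kcal/mol between the minima at the two ends of the path, in electronic energy at B3LYP-D3(BJ)/def2-SVP in the gas phase. The two sides show a reaction energy of -29.9 kcal/mol between the separate, relaxed molecules of the two sides, in electronic energy at ωB97M-V/def2-TZVP//B3LYP-D3(BJ)/def2-SVP in the gas phase. The blind forecast of -32.0 kcal/mol for the reaction energy in electronic energy between the separate, relaxed molecules of the two sides at ωB97M-V/def2-TZVP//B3LYP-D3(BJ)/def2-SVP in the gas phase came out 2.1 kcal/mol too low.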